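What has to happen in `C/[N:3]=[CH:8]/[CH:9](N)[O:6]O>>C[N:3]1[CH:8]([O:6]O)[CH:9]1N`, and how high is the barrier for it?

Two bonds have to be made, C9-N3 and C8-O6, and one has to be broken, C9-O6, while C8-N3 drops to a single bond. A carbon-nitrogen bond forms, a carbon-oxygen bond forms, a carbon-oxygen bond breaks and a carbon-nitrogen double bond becomes a single bond: this pattern the step shares with the other members of its class, steps that start from one molecule, all from a public data set, all recomputed alike. Membership goes by the changing bonds and by which of them share an atom, not by what else the molecule bears; the largest member has 9 non-hydrogen atoms.

Let us read the drawing patiently, starting from the nitrogen. The reactant is an open-chain imine: N3 carries a methyl group and is doubly bonded to C8, and the methyl group and C9 are drawn on opposite sides of that double bond. C8 carries one hydrogen and is joined to C9 by a single bond. Beside C8, C9 carries an amino group, one hydrogen and a hydroperoxy group attached through O6. C8 and C9 are neighbours, so the oxygen passes from one carbon to the next along the chain, and the nitrogen, bonded to C8 from the start, gains a bond to C9 as well. At the saddle point the reacting atoms N3, C8, C9 and O6 form a ring of four atoms. New in the product is a three-membered ring of N3, C8 and C9, where C8 now bears the hydroperoxy group and C9 has the amino group as its one substituent besides hydrogen. Neither structure carries a formal charge, and both hold the same atoms, so the step is an isomerisation.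

Counted from the minimum at the reactant end of the path: electronic energies, gas phase, geometries from B3LYP-D3(BJ)/def2-SVP throughout. This step's barrier reads 48.5 kcal/mol at B3LYP-D3(BJ)/def2-SVP and 52.8 kcal/mol at ωB97M-V/def2-TZVP, a move by +4.3 kcal/mol. Among the 74 steps of its class computed alike the median move is +0.9 kcal/mol; between -3.3 kcal/mol and +3.1 kcal/mol lie eight of ten: this step lies over the upper end of that span. Here the allowance outweighs the class's median move, +0.9 kcal/mol; take the barrier at B3LYP-D3(BJ)/def2-SVP of a next step computed alike and add the median of its class; the barrier at ωB97M-V/def2-TZVP should lie within 4.2 kcal/mol of that: of the steps counted, eight of ten or more bear that out. Taken as it is, this step's barrier at B3LYP-D3(BJ)/def2-SVP misses the one at ωB97M-V/def2-TZVP by 4.3 kcal/mol; with the median added it reads 49.4 kcal/mol and misses by 3.4 kcal/mol: within the allowance; the allowance is the longer of the span's two sides from the median, so a step beyond the end nearer the median can still lie within the allowance. This step is itself among the 74 steps counted.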